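`C[N:9]1[CH2:4][C@@:1](C)(C(F)(F)F)[C:2]1=O`

A: C1 carries a methyl group and a trifluoromethyl group, and it is bonded to C2 and C4. C2 carries the carbonyl oxygen. N9 carries a methyl group, and C4 carries two hydrogens. The reactant is a four-membered ring. The step as drawn is `C[N:9]1[CH2:4][C@@:1](C)(C(F)(F)F)[C:2]1=O>>C[N:9]=[C:2]=O.C[C:1](C(F)(F)F)=[CH2:4]`.

B: Which bonds change?

A: C1-C2 breaks and C4-N9 breaks. C1-C4 rises to a double bond, and N9-C2 rises to a double bond. The step drawn here, read from left to right, is a [2+2] cycloreversion of a beta-lactam to an alkene and an isocyanate.

B: How high is the saddle point on this path? And is there one number for it, or does the answer depend on the kind of energy and the starting point of the count?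

A: Let us fix the convention. The setting, unless another is named: electronic energy, ωB97M-V/def2-TZVP//B3LYP-D3(BJ)/def2-SVP, the gas phase, with a barrier measured from the reactant at its lowest located minimum. The calculation gives a 61.3 kcal/mol barrier at ωB97M-V/def2-TZVP//B3LYP-D3(BJ)/def2-SVP in the gas phase, in electronic energy, above the reactant at its lowest located minimum.

B: And once zero-point energy comes in?

A: That treatment shows a 57.9 kcal/mol barrier at ωB97M-V/def2-TZVP//B3LYP-D3(BJ)/def2-SVP in the gas phase, in electronic energy with zero-point energy, above the reactant at its lowest located minimum.

B: What comes next?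

A: Enthalpy brings a 58.5 kcal/mol barrier at ωB97M-V/def2-TZVP//B3LYP-D3(BJ)/def2-SVP in the gas phase, in enthalpy, above the reactant at its lowest located minimum.

B: What about free energy?

A: The harmonic treatment yields a 56.4 kcal/mol barrier at ωB97M-V/def2-TZVP//B3LYP-D3(BJ)/def2-SVP in the gas phase, in free energy (harmonic, 1 atm), above the reactant at its lowest located minimum. With the low modes handled after Grimme, the step has a 57.2 kcal/mol barrier at ωB97M-V/def2-TZVP//B3LYP-D3(BJ)/def2-SVP in the gas phase, in free energy (low modes after Grimme, 1 atm), above the reactant at its lowest located minimum.

B: Both of those refer to a pressure. What does the other standard state mean?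

A: A standard state is the reference concentration of each dissolved species to which a free energy is tied. On that reference, the harmonic treatment yields a 56.4 kcal/mol barrier at ωB97M-V/def2-TZVP//B3LYP-D3(BJ)/def2-SVP in the gas phase, in free energy (harmonic, 1 M), above the reactant at its lowest located minimum. The low-mode treatment gives a 57.2 kcal/mol barrier at ωB97M-V/def2-TZVP//B3LYP-D3(BJ)/def2-SVP in the gas phase, in free energy (low modes after Grimme, 1 M), above the reactant at its lowest located minimum.

B: Is there a second starting point for the count?

A: The path's own end offers one, with a 61.3 kcal/mol barrier at ωB97M-V/def2-TZVP//B3LYP-D3(BJ)/def2-SVP in the gas phase, in electronic energy, above the minimum at the reactant end of the path.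

B: Where does the step lead, then?

A: The optimised structures show an 11.6 kcal/mol reaction energy at B3LYP-D3(BJ)/def2-SVP in the gas phase, in electronic energy, between the minima at the two ends of the path. The step has a 13.4 kcal/mol reaction energy at ωB97M-V/def2-TZVP//B3LYP-D3(BJ)/def2-SVP in the gas phase, in electronic energy, between the minima at the two ends of the path.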